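Let us put the step on the board, `CO[B:1](OC)[CH2:6]/[CH:7]=[CH:9]/c1cc(F)cc(F)c1>>CO[B:1](OC)[C@@H:9](c1cc(F)cc(F)c1)[CH:7]=[CH2:6]`, and name what it asks of us: B1-C9 forms and B1-C6 breaks. As drawn, from left to right, this step is a 1,3-borotropic shift of an allylboron compound. We begin with the drawing. B1 carries its two methoxy groups on both sides of the arrow. On the left it sits on C6, the methylene end of the chain; on the right it sits on C9, the carbon that bears the ring with its two fluorine atoms. The chain changes as well: C6-C7 rises to a double bond, and C7-C9 drops to a single bond. The drawing takes us that far, and the energies are still open. How high does the saddle point stand above the reactant? Where do the two sides of the step lie relative to each other? And how far do these numbers differ from level to level?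

We have the saddle point and the minima on both sides optimised at B3LYP-D3(BJ)/def2-SVP, and every other level is a single point on those geometries. For the energies on the board, what follows is electronic energy at B3LYP-D3(BJ)/def2-SVP in the gas phase wherever nothing else is named, with each barrier counted from the reactant at its lowest located minimum. The saddle point comes out with a barrier of 43.0 kcal/mol in electronic energy above the reactant at its lowest located minimum at B3LYP-D3(BJ)/def2-SVP in the gas phase. For the step as a whole, the calculation has a 5.2 kcal/mol reaction energy in electronic energy between the separate, relaxed molecules of the two sides at B3LYP-D3(BJ)/def2-SVP in the gas phase.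

Now we take the other levels one at a time, beginning with B3LYP/6-31G(d). Here the saddle point carries a barrier of 47.3 kcal/mol in electronic energy above the reactant at its lowest located minimum at B3LYP/6-31G(d)//B3LYP-D3(BJ)/def2-SVP in the gas phase. Across the whole step we read a 7.9 kcal/mol reaction energy in electronic energy between the separate, relaxed molecules of the two sides at B3LYP/6-31G(d)//B3LYP-D3(BJ)/def2-SVP in the gas phase. What is the shift against the level of the geometry? In electronic energy in the gas phase, the change from B3LYP-D3(BJ)/def2-SVP to B3LYP/6-31G(d)//B3LYP-D3(BJ)/def2-SVP raises the barrier, counted from the reactant at its lowest located minimum, by 4.3 kcal/mol.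

Keeping that basis set, we turn to M06-2X/6-31G(d). The saddle point now comes with a barrier of 39.8 kcal/mol in electronic energy above the reactant at its lowest located minimum at M06-2X/6-31G(d)//B3LYP-D3(BJ)/def2-SVP in the gas phase. The two sides of the step stand apart by a 4.6 kcal/mol reaction energy in electronic energy between the separate, relaxed molecules of the two sides at M06-2X/6-31G(d)//B3LYP-D3(BJ)/def2-SVP in the gas phase. And the shift? In electronic energy in the gas phase, the change from B3LYP-D3(BJ)/def2-SVP to M06-2X/6-31G(d)//B3LYP-D3(BJ)/def2-SVP lowers the barrier, counted from the reactant at its lowest located minimum, by 3.2 kcal/mol.

Then we write up ωB97M-V/def2-TZVP. The saddle point is computed with a barrier of 42.3 kcal/mol in electronic energy above the reactant at its lowest located minimum at ωB97M-V/def2-TZVP//B3LYP-D3(BJ)/def2-SVP in the gas phase. For the whole step we write down a 3.8 kcal/mol reaction energy in electronic energy between the separate, relaxed molecules of the two sides at ωB97M-V/def2-TZVP//B3LYP-D3(BJ)/def2-SVP in the gas phase. One shift remains for the board. In electronic energy in the gas phase, the change from B3LYP-D3(BJ)/def2-SVP to ωB97M-V/def2-TZVP//B3LYP-D3(BJ)/def2-SVP moves the barrier, counted from the reactant at its lowest located minimum, by 0.7 kcal/mol, which counts as about the same.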